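`CO[C:7](=[CH2:4])[O:5][CH2:9]/[CH:6]=[CH:3]/C1CCC1`

A methoxy group and the oxygen O5 sit on C7, and a cyclobutyl group and one hydrogen sit on C3, in the reaction `CO[C:7](=[CH2:4])[O:5][CH2:9]/[CH:6]=[CH:3]/C1CCC1>>CO[C:7]([CH2:4][C@@H:3](C1CCC1)[CH:6]=[CH2:9])=[O:5]`. As drawn, from left to right, this step is a Claisen-type [3,3]-sigmatropic rearrangement of an allyl vinyl or allyl aryl ether, sulfide or amine. In the reactant `[CH2:4]=[C:7](OC)[O:5][CH2:9]/[CH:6]=[CH:3]/C1CCC1`, C7 is joined by a double bond to the methylene carbon C4, and O5 links C7 to the methylene carbon C9. C9 is bonded to C6, and C6 is joined to C3 by a double bond drawn trans. The product `[CH2:9]=[CH:6][C@@H:3]([CH2:4][C:7](=[O:5])OC)C1CCC1` is an ester with O5 as its carbonyl oxygen on C7, and C4 is a methylene link between C7 and C3. C3 is a stereocentre, drawn with one configuration, and it carries a vinyl group made up of C6 and the terminal methylene carbon C9. Between these structures, C4-C3 forms and O5-C9 breaks. C7-O5 rises to a double bond, and C9-C6 rises to a double bond. C4-C7 drops to a single bond, and C6-C3 drops to a single bond. One level serves throughout, B3LYP-D3(BJ)/def2-SVP, and the energies are electronic; every structure stays as optimised in the gas phase; a solvent model changes the energy alone; every barrier is taken from the reactant at its lowest located minimum. This step has a barrier of 19.2 kcal/mol in the gas phase and one of 18.9 kcal/mol in a conductor-like polarizable continuum model of toluene, and the shift is -0.3 kcal/mol. Taking the 2,229 counted steps of the class together, a median shift of -0.6 kcal/mol is found, and a span of -1.1 kcal/mol to -0.1 kcal/mol for eight of ten; this step belongs to those counted and lies within that span. With a further step of the class in view, the barrier in the gas phase less 0.6 kcal/mol serves as the estimate of the one in the conductor-like model of toluene, plus or minus 0.5 kcal/mol, the farthest that the span runs from its median; no error of a continuum model is in that margin, only the spread of the shift; with 0.5 kcal/mol of margin on 0.6 kcal/mol, eight cases of ten share the sign of the shift, while its size runs from -1.1 kcal/mol to -0.1 kcal/mol. This step's barrier by the rule is 19.2 kcal/mol less 0.6 kcal/mol, which is 18.6 kcal/mol, beside 18.9 kcal/mol computed in the conductor-like model of toluene; the gap, 0.3 kcal/mol, lies inside the margin; the barrier in the gas phase, left as it is, lies just as far from the value computed in the conductor-like model of toluene, 0.3 kcal/mol.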